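Two bonds have to be made in `CC[N:3]=[N+:1]=[N-:8].CO[C:6]1=[CH:7]CCC1=O>>CC[N:3]1[N:1]=[N:8][C@@H:7]2CCC(=O)[C@:6]12OC`: N3-C6 and N8-C7. No bond is drawn as breaking. C6-C7 drops to a single bond, and N3-N1 drops to a single bond. N3 is the azide nitrogen that carries the ethyl group, and N8 is the terminal nitrogen of the chain N3, N1, N8. On the alkene, C6 carries the methoxy group and is joined to the ketone carbon, while C7 carries one hydrogen; both belong to a ring of five carbon atoms. At the transition state the reacting atoms N3, N1, N8, C7 and C6 form a ring of five atoms. As drawn, from left to right, this step is a 1,3-dipolar cycloaddition of an azide to an alkene.

How high is the saddle point between these structures? From which starting point is that height counted, and how far does the number move with the level of theory and with a surrounding medium?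

The setting, unless another is named: electronic energy, ωB97M-V/def2-TZVP//B3LYP-D3(BJ)/def2-SVP, the gas phase, with a barrier measured from the separated molecules. The calculation finds a barrier of 19.6 kcal/mol above the separated molecules, in electronic energy at ωB97M-V/def2-TZVP//B3LYP-D3(BJ)/def2-SVP in the gas phase. The two partners also form a complex, a minimum at the reactant end of the path and a starting point of its own. That zero gives a barrier of 27.7 kcal/mol above the complex of the two partners, in electronic energy at ωB97M-V/def2-TZVP//B3LYP-D3(BJ)/def2-SVP in the gas phase. The distance between the two zeros can also be read on the level of the geometries. There, counted from the complex of the two partners the barrier in electronic energy at B3LYP-D3(BJ)/def2-SVP in the gas phase is 11.4 kcal/mol higher than counted from the separated molecules. One caution: in a basis of this size each partner borrows the other's basis functions once the two are close, which lowers the complex and the transition state by a few kcal/mol against the separated molecules (basis-set superposition). The next question concerns the level of theory alone, with the structures held as they are. What does each level give? On the geometries optimised at B3LYP-D3(BJ)/def2-SVP, the saddle point's and those of the minima on both sides, the barrier in electronic energy above the separated molecules in the gas phase comes to 12.5 kcal/mol at B3LYP-D3(BJ)/def2-SVP, 11.8 kcal/mol at B3LYP-D3(BJ)/6-31G(d), 12.3 kcal/mol at PBE0-D3(BJ)/def2-SVP, 22.1 kcal/mol at ωB97X-D/def2-TZVP and 19.6 kcal/mol at ωB97M-V/def2-TZVP. Each of the other levels can now be set against the one that produced the geometries. One comparison keeps the functional and swaps the basis: with B3LYP-D3(BJ)/def2-SVP as the reference, B3LYP-D3(BJ)/6-31G(d)//B3LYP-D3(BJ)/def2-SVP moves the barrier, counted from the separated molecules, by no more than 0.7 kcal/mol, in electronic energy in the gas phase: the two values count as about the same. Another keeps the basis and swaps the functional: with B3LYP-D3(BJ)/def2-SVP as the reference, PBE0-D3(BJ)/def2-SVP//B3LYP-D3(BJ)/def2-SVP moves the barrier, counted from the separated molecules, by no more than 0.2 kcal/mol, in electronic energy in the gas phase: the two values count as about the same. A third swaps both: with B3LYP-D3(BJ)/def2-SVP as the reference, ωB97X-D/def2-TZVP//B3LYP-D3(BJ)/def2-SVP gives a barrier, counted from the separated molecules, that is 9.6 kcal/mol higher, in electronic energy in the gas phase.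

What does a continuum around the molecules do to the barrier? Going from the gas phase to a conductor-like polarizable continuum model of acetonitrile at B3LYP-D3(BJ)/def2-SVP, in electronic energy, raises the barrier, counted from the separated molecules, by 2.3 kcal/mol. A second solvent comes with two continuum models: going from the gas phase to a conductor-like polarizable continuum model of toluene at B3LYP-D3(BJ)/def2-SVP, in electronic energy, raises the barrier, counted from the separated molecules, by 1.2 kcal/mol, and going from the gas phase to the SMD (solvation model based on density) continuum model of toluene at B3LYP-D3(BJ)/def2-SVP, in electronic energy, moves the barrier, counted from the separated molecules, by 0.1 kcal/mol: the two values count as about the same.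

Where does the step lead? The step has a reaction energy that comes to -12.3 kcal/mol between the minima at the two ends of the path, in electronic energy at B3LYP-D3(BJ)/def2-SVP in the gas phase. The path closes with a reaction energy that comes to -18.6 kcal/mol between the minima at the two ends of the path, in electronic energy at ωB97M-V/def2-TZVP//B3LYP-D3(BJ)/def2-SVP in the gas phase.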